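`Br[C:8]#[N+:4][O-:5].O=C1C=CC(=O)[CH:2]=[C:1]1F`

At the saddle point the reacting atoms C8, N4, O5, C1 and C2 form a ring of five atoms. Three of them come from `Br[C:8]#[N+:4][O-:5]`, in which C8 bears the bromine atom and is drawn with a triple bond to N4, while O5 carries the formal negative charge and N4 the positive one. The other two, C1 and C2, belong to `O=C1C=CC(=O)[CH:2]=[C:1]1F`, a ring of six carbon atoms with two carbonyl groups; C1 bears the fluorine atom and C2 a hydrogen atom. Two bonds form: C8-C2 closes at the carbon end and O5-C1 closes at the oxygen end. In the same step C8-N4 drops to a double bond and C2-C1 drops to a single bond. The product `O=C1C=CC(=O)[C@@H:2]2[C:8](Br)=[N:4][O:5][C@:1]12F` holds the new heterocycle joined to the carbocycle along C1 and C2, with fluorine and O5 both on C1.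

The saddle point and the minima on both sides were optimised at B3LYP-D3(BJ)/def2-SVP in the gas phase; every other level enters as a single point on those geometries. How high is the barrier, and by how much does the number differ when the level is changed? The convention comes before any value: barriers are counted from the separated molecules; unless something else is named they are given in electronic energy, in the gas phase, at B3LYP-D3(BJ)/def2-SVP.

The shifts are taken level by level, starting with the level that has the geometry's own basis set. In the calculation, going from B3LYP-D3(BJ)/def2-SVP to B3LYP/def2-SVP//B3LYP-D3(BJ)/def2-SVP, in electronic energy in the gas phase, raises the barrier, counted from the separated molecules, by 8.3 kcal/mol. With the other basis set, going from B3LYP-D3(BJ)/def2-SVP to B3LYP-D3(BJ)/def2-TZVP//B3LYP-D3(BJ)/def2-SVP, in electronic energy in the gas phase, raises the barrier, counted from the separated molecules, by 2.5 kcal/mol. For the next level, going from B3LYP-D3(BJ)/def2-SVP to M06-2X/def2-TZVP//B3LYP-D3(BJ)/def2-SVP, in electronic energy in the gas phase, raises the barrier, counted from the separated molecules, by 8.4 kcal/mol. Then, going from B3LYP-D3(BJ)/def2-SVP to PBE0-D3(BJ)/def2-TZVP//B3LYP-D3(BJ)/def2-SVP, in electronic energy in the gas phase, raises the barrier, counted from the separated molecules, by 2.7 kcal/mol. Finally, going from B3LYP-D3(BJ)/def2-SVP to ωB97X-D/def2-SVP//B3LYP-D3(BJ)/def2-SVP, in electronic energy in the gas phase, raises the barrier, counted from the separated molecules, by 4.9 kcal/mol.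

What are the barriers themselves? The geometry's own level yields a barrier of 3.1 kcal/mol in electronic energy above the separated molecules at B3LYP-D3(BJ)/def2-SVP in the gas phase. The single points follow in the order used above. The computed values are a barrier of 11.5 kcal/mol in electronic energy above the separated molecules at B3LYP/def2-SVP//B3LYP-D3(BJ)/def2-SVP in the gas phase and a barrier of 5.6 kcal/mol in electronic energy above the separated molecules at B3LYP-D3(BJ)/def2-TZVP//B3LYP-D3(BJ)/def2-SVP in the gas phase. Next stands a barrier of 11.5 kcal/mol in electronic energy above the separated molecules at M06-2X/def2-TZVP//B3LYP-D3(BJ)/def2-SVP in the gas phase. The remaining two levels give a barrier of 5.8 kcal/mol in electronic energy above the separated molecules at PBE0-D3(BJ)/def2-TZVP//B3LYP-D3(BJ)/def2-SVP in the gas phase and a barrier of 8.0 kcal/mol in electronic energy above the separated molecules at ωB97X-D/def2-SVP//B3LYP-D3(BJ)/def2-SVP in the gas phase.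

And how much energy separates the two sides of the step? The optimised structures give a reaction energy of -45.2 kcal/mol in electronic energy between the separate, relaxed molecules of the two sides at B3LYP-D3(BJ)/def2-SVP in the gas phase. The first two single points yield a reaction energy of -38.0 kcal/mol in electronic energy between the separate, relaxed molecules of the two sides at B3LYP/def2-SVP//B3LYP-D3(BJ)/def2-SVP in the gas phase and a reaction energy of -41.5 kcal/mol in electronic energy between the separate, relaxed molecules of the two sides at B3LYP-D3(BJ)/def2-TZVP//B3LYP-D3(BJ)/def2-SVP in the gas phase. Then comes a reaction energy of -48.8 kcal/mol in electronic energy between the separate, relaxed molecules of the two sides at M06-2X/def2-TZVP//B3LYP-D3(BJ)/def2-SVP in the gas phase. The list closes with a reaction energy of -49.1 kcal/mol in electronic energy between the separate, relaxed molecules of the two sides at PBE0-D3(BJ)/def2-TZVP//B3LYP-D3(BJ)/def2-SVP in the gas phase and a reaction energy of -51.3 kcal/mol in electronic energy between the separate, relaxed molecules of the two sides at ωB97X-D/def2-SVP//B3LYP-D3(BJ)/def2-SVP in the gas phase.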